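On seeing the structures, the forecaster thought of a cycloaddition in which a six-membered lactone ring would serve as the four-carbon component and an alkyne as the two-carbon component. The reaction is `O=c1o[cH:1][c:2](C(F)(F)F)[cH:6][cH:9]1.c1coc([C:4]#[CH:8])c1>>O=C1O[C@H:1]2[C:2](C(F)(F)F)=[CH:6][C@@H:9]1[C:4](c1ccco1)=[CH:8]2`. Partner A is `O=c1[cH:9][cH:6][c:2](C(F)(F)F)[cH:1]o1`, which bears C1, C2, C6 and C9, and partner B is `[CH:8]#[C:4]c1ccco1`, which bears C4 and C8. As drawn, C9-C4 forms and C1-C8 forms, and the product is a bicycle in which the lactone group bridges C1 and C9. C1 carries the ring oxygen, C2 the trifluoromethyl group, and C9 stands next to the carbonyl carbon. On the alkyne, C4 carries the furyl ring and C8 a hydrogen.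

The forecaster reasoned that the lactone ring would be a reluctant four-carbon component, since the delocalisation through its ring oxygen and its carbonyl group would have to be given up. It thought that the trifluoromethyl group would make this ring poorer in electrons still. An alkyne was expected to react less readily than an alkene. The forecaster argued that the furyl group would push electrons into the alkyne, so that the polarity of the two molecules should be complementary. That pairing was expected to bring the barrier down somewhat. The forecaster assumed that the loss of free motion on joining two molecules in the gas phase would still keep the free-energy barrier up.

For the geometry, the forecaster pictured two new bonds of unequal length. It reasoned that C8 would be the more accessible alkyne carbon and that C1 would pair well with it, so C1-C8 should be the shorter contact. The forecaster thought that the furyl group would both encumber C4 and draw charge away from it, so C9-C4 should be the longer contact. As to the place of the saddle point on the path, the forecaster judged that it would be central, and it reasoned that the barrier height and the loss of ring delocalisation should push it onward while the pi systems would stay largely intact.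

The optimised saddle point is characterised by a single imaginary frequency of 408i cm-1. In that motion, C1-C8 makes up 96% of the stretching of the two forming bonds in the imaginary mode. The bond at the unsubstituted alkyne carbon comes up for inspection: the structure shows a C1-C8 distance of 1.85 Å at the transition state. The forecast of 2.15 Å for C1-C8 is 0.30 Å longer than the calculated value. The contact at the furyl-bearing carbon is a different matter, and the same structure has a C9-C4 distance of 3.23 Å. On this distance, the forecast of 2.45 Å for C9-C4 is 0.78 Å shorter than the calculated value. For reference, the path ends at a C9-C4 distance of 1.54 Å at the product end of the path and a C1-C8 distance of 1.51 Å.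

The orbitals of the separate molecules show which way charge can flow: the gap from the HOMO of partner B to the LUMO of partner A at B3LYP-D3(BJ)/def2-SVP, 3.8 eV, is smaller than the gap from the HOMO of partner A to the LUMO of partner B at B3LYP-D3(BJ)/def2-SVP, 6.4 eV. At the saddle point the electron count can be taken once the convention is fixed: by bond order is meant the Wiberg bond order in the IAO basis, by charge the IAO charge, at B3LYP-D3(BJ)/def2-SVP. With that convention, partner B has given up 0.20 e of charge at the transition state.

An energy is needed next, and the convention is this: energies are given in free energy (low modes after Grimme, 1 M) at ωB97X-D/def2-TZVP//B3LYP-D3(BJ)/def2-SVP in the gas phase, unless something else is named, and a barrier is counted from the separated molecules. The electronic part can be split between the two molecules, and the 19.2 kcal/mol of electronic energy to distort partner A, the 9.3 kcal/mol of electronic energy to distort partner B and the electronic interaction energy of -14.8 kcal/mol between them add up to the barrier of 13.7 kcal/mol in electronic energy above the separated molecules at B3LYP-D3(BJ)/def2-SVP in the gas phase. The two costs of deformation are unequal: the electronic distortion energy of partner A at B3LYP-D3(BJ)/def2-SVP in the gas phase, 19.2 kcal/mol, is larger than that of partner B, 9.3 kcal/mol. For the height of the saddle point the calculation arrives at a barrier of 35.4 kcal/mol in free energy (low modes after Grimme, 1 M) above the separated molecules at ωB97X-D/def2-TZVP//B3LYP-D3(BJ)/def2-SVP in the gas phase. The blind forecast of 32.0 kcal/mol for the barrier in free energy (low modes after Grimme, 1 M) above the separated molecules at ωB97X-D/def2-TZVP//B3LYP-D3(BJ)/def2-SVP in the gas phase lies 3.4 kcal/mol under the calculated value. The product side is reached with a reaction energy in free energy (low modes after Grimme, 1 M) between the separate, relaxed molecules of the two sides at ωB97X-D/def2-TZVP//B3LYP-D3(BJ)/def2-SVP in the gas phase that comes to -23.2 kcal/mol.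

What remains is how far the bonding has come at the saddle point. Among the new bonds, C1-C8 stands at 54% of its change in bond order at the transition state, while C9-C4 stands at 10% of its change in bond order. Within the lactone ring the calculation finds C9-C6 with a bond order of 1.52 and C6-C2 with a bond order of 1.35, and the alkyne has C4-C8 with a bond order of 2.28. On average the two forming bonds stand at 32% of their change in bond order. Regarding the place on the path, the blind forecast that the transition state would be central does not hold: the transition state is early.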